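Which bonds change when this furan compound rearranges, and how high is the barrier of that step?

Start with the groups, in the reaction as drawn: `c1coc([C:2]([CH2:4][CH2:7][CH:5]=[CH2:8])=[CH2:3])c1>>c1coc([C:2](=[CH2:4])[CH2:3][CH2:8][CH:5]=[CH2:7])c1`. On the left, C2 carries the furan ring, attached through the ring carbon next to the oxygen. That ring has five atoms, four carbons and one oxygen, and none of them bears a label for a changing bond. C2 also holds the methylene end C3 by a double bond, and by a single bond it holds C4, a methylene carbon. C4 is bonded to C7, a second methylene carbon, and C7 is bonded to C5, which bears one hydrogen and a double bond to the methylene end C8.

Now walk along the chain: C3, C2, C4, C7, C5, C8. That is six carbons in a row, with a double bond at each end and the single bond C7-C4 in the middle. The furan ring sits on C2, and the two outer carbons, C3 and C8, carry only hydrogens.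

In this step the two outer carbons join: the new bond C8-C3 forms, and C7-C4 breaks. C5-C7 rises to a double bond, and so does C4-C2. C8-C5 drops to a single bond, and so does C2-C3. On the right, C2 still carries the furan ring, now with a double bond to the methylene end C4, and a chain through C3 and C8 leads to C5, which ends in C7. Written without labels, the two sides are one and the same compound, `C=CCCC(=C)c1ccco1` and `C=CCCC(=C)c1ccco1`: the step turns the molecule into itself. At the transition state the reacting atoms form a ring of six atoms, in a boat shape.

No structure was relaxed in a solvent: each number there rests on single points at the gas-phase geometries and is set against the gas phase; energies are electronic, at B3LYP-D3(BJ)/def2-SVP, the barrier counted from the minimum at the reactant end of the path; 0.5 kcal/mol or less counts as about the same. For this boat the calculation gives a barrier of 37.6 kcal/mol in the gas phase. In the conductor-like model acetonitrile raises the barrier by 0.3 kcal/mol and toluene raises it by 0.2 kcal/mol: both count as about the same as in the gas phase. The furan ring stays on C2 in reactant and product alike. In SMD acetonitrile raises the barrier by 0.1 kcal/mol and toluene leaves it unchanged to the tenth of a kcal/mol: both count as about the same as in the gas phase. The conductor-like model and SMD lie within 0.5 kcal/mol of each other in the barrier, for each solvent. By charge is meant the IAO charge. The labelled atoms are the six chain carbons C2, C3, C4, C5, C7 and C8 as drawn, and at them C8-C3 forms, C7-C4 breaks, C5-C7 and C4-C2 rise to double bonds, and C8-C5 and C2-C3 drop to single bonds. The labelled atoms bear about as much charge, whatever its sign, at the transition state as at the reactant end of the path. Take 100 steps computed alike whose labelled atoms bear about as much charge, signs aside, at the transition state: acetonitrile in the conductor-like model lowers the barrier in 51 of them, leaves it about the same in 33 and raises it in 16; this step is among the 33 with about the same barrier; in SMD acetonitrile leaves this step's barrier about the same.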